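`Fc1ccc([C:4]#[N+:1][O-:7])cc1.Cl[C:5]#[CH:3]`

The two bonds to be made are C4-C5 and O7-C3, and the two triple bonds to be given up are C4-N1 and C5-C3, in the step `Fc1ccc([C:4]#[N+:1][O-:7])cc1.Cl[C:5]#[CH:3]>>Fc1ccc(-[c:4]2[n:1][o:7][cH:3][c:5]2Cl)cc1`. The step drawn here, read from left to right, is a 1,3-dipolar cycloaddition of a nitrile oxide to an alkyne.

What are the two molecules on the left? The nitrile oxide is a chain of three atoms, C4, N1 and O7, with a triple bond between C4 and N1, a formal positive charge on N1 and a formal negative charge on O7. C4 carries a benzene ring, and that ring has a fluorine para to C4. The alkyne is chloroacetylene: C5 bears the chlorine and C3 bears a hydrogen.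

What stands on the right? One neutral molecule, an isoxazole, with a five-membered ring made of C4, N1, O7, C3 and C5. The formal charges of the left side have no counterpart in it.

Where do the groups stand in that ring? The fluorophenyl-bearing C4 is bonded to N1 and to the chlorine-bearing C5, and the hydrogen-bearing C3 is bonded to O7. In a drawing with localised bonds, C4-N1 and C5-C3 are both ring double bonds.

Both levels are run on one set of geometries, from B3LYP-D3(BJ)/def2-SVP; a reaction energy is the difference between the separate, relaxed molecules of the two sides; all energies are electronic energies in the gas phase. For this step the calculation gives a reaction energy of -81.0 kcal/mol at M06-2X/def2-TZVP and of -86.3 kcal/mol at ωB97M-V/def2-TZVP, a shift of -5.3 kcal/mol. For this class (231 counted steps), the same change of level shifts the reaction energy by -4.8 kcal/mol in the median, by -5.4 kcal/mol to -3.9 kcal/mol in eight of ten; this step is among those counted and lies inside that span. Given a further step of the class, take 4.8 kcal/mol off its reaction energy at M06-2X/def2-TZVP to estimate the one at ωB97M-V/def2-TZVP, allowing 0.9 kcal/mol, that span's farthest reach from its median; what the margin covers is the shift's spread among the counted steps, not the error of either level. Applied to this step, the rule turns -81.0 kcal/mol into -85.8 kcal/mol (less 4.8 kcal/mol), where ωB97M-V/def2-TZVP gives -86.3 kcal/mol, a gap of 0.5 kcal/mol, inside the margin.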